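What happens when this nitrile ylide meets this nitrile, and how high is the barrier of the step?

Let us begin with what the drawing puts on the atoms that react: `N#Cc1cccc([C:3]#[N+:8][CH2-:9])c1.Fc1cc(F)cc([C:7]#[N:5])c1>>N#Cc1cccc([C:3]2=[N:8][CH2:9][N:5]=[C:7]2c2cc(F)cc(F)c2)c1`. The step drawn here, read from left to right, is a 1,3-dipolar cycloaddition of a nitrile ylide to a cyano group.

Take the ylide as a chain of three atoms, C3, N8 and C9. C3 carries an aryl ring, and that ring bears a cyano group meta to C3. C3 is triply bonded to N8, which holds the formal positive charge. N8 is joined to C9, a methylene end with two hydrogens that holds the formal negative charge. Hydrogen is all that C9 carries beyond N8.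

In the nitrile, C7 carries a phenyl ring with two fluorine atoms, both meta to C7. C7 is triply bonded to N5, and N5 is terminal, with no substituent of its own.

Two bonds form, and each runs from one end of the ylide chain to one end of the nitrile's triple bond. C3-C7 forms as a new carbon-carbon bond, between the two carbons that carry aryl rings. C9-N5 forms as a new carbon-nitrogen bond, between the methylene end and the terminal nitrogen. C7-N5 is drawn as a double bond in the product.

The product is neutral as drawn and holds a new ring of five atoms. In that ring the methylene C9 stands between two nitrogens, N8 and N5, the two aryl rings stand on the bonded carbons C3 and C7, and N8 is doubly bonded to C3.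

In this class two molecules meet at the saddle point; level, geometries and harmonic frequencies: B3LYP-D3(BJ)/def2-SVP; ideal gases, 298.15 K, 1 atm each; barriers count from the separated molecules. Zero-point energy, thermal enthalpy and entropy all change on the way up; the first two changes, and minus the temperature times the third, make the electronic barrier a free energy of activation. This step's barrier is 2.8 kcal/mol in electronic energy and 16.1 kcal/mol in free energy: a correction of +13.3 kcal/mol. +12.6 kcal/mol is the entropy term by itself: where two molecules moved and turned freely, one unit does so at the saddle point, and the rest has become vibration. The class is counted over 34 steps: their median correction is +13.3 kcal/mol, and four in five of them fall between +12.7 kcal/mol and +14.2 kcal/mol; the step told here lies inside that range. On a further step of the class add 13.3 kcal/mol to the electronic barrier and keep a margin of 0.9 kcal/mol: that held in at least four of five counted steps. Checked on this step itself: 16.1 kcal/mol from the rule, 16.1 kcal/mol from the calculation, a distance of 0.0 kcal/mol, inside the margin.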